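`C/[N:1]=[N+:6](\C)[N-:2]c1ccccc1.FC(F)(F)[C:8]#[CH:9]`

Five atoms make up the ring in which the bonds change: N1, N6 and N2 of a chain of three nitrogens, and C8 and C9 of an alkyne. The phenyl member shows the whole event: `C/[N:1]=[N+:6](\C)[N-:2]c1ccccc1.FC(F)(F)[C:8]#[CH:9]>>C[N:1]1[N:6](C)[N:2](c2ccccc2)[CH:9]=[C:8]1C(F)(F)F`. The nitrogen chain is `C/[N:1]=[N+:6](\C)[N-:2]c1ccccc1`. A methyl group stands on N1, a second methyl group stands on N6, and the phenyl group stands on N2. N6 carries the formal positive charge and N2 the formal negative charge. The other reactant, `FC(F)(F)[C:8]#[CH:9]`, is the same in all six members, with the trifluoromethyl group on C8 and a hydrogen on C9.

Two bonds form, N1-C8 and N2-C9, and they close the ring of `C[N:1]1[C:8](C(F)(F)F)=[CH:9][N:2](c2ccccc2)[N:6]1C`. In the same step N1-N6 drops to a single bond. C8-C9 is triple as drawn in the reactant and double as drawn in the product. N6-N2 is drawn as a single bond on both sides. As drawn, no bond breaks: every atom of the two reactants stays in the product, and the new ring holds the three nitrogens in a row, closed by the two carbons. The nitrogen that bears a methyl group at the end of the chain meets the carbon with the trifluoromethyl group, and the nitrogen with the benzene ring meets the carbon with the hydrogen.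

Only the group on N2 varies from member to member. N2 is one of the two nitrogen atoms that take up a new bond, and the variable group is attached directly to it. The differences themselves lie on the benzene ring, outside the five reacting atoms. The drawings sort the members by the place of the halogen. The phenyl member has hydrogen at every free position of the ring. The 3-fluorophenyl member, `C/[N:1]=[N+:6](\C)[N-:2]c1cccc(F)c1`, and the 3-chlorophenyl member, `C/[N:1]=[N+:6](\C)[N-:2]c1cccc(Cl)c1`, each bear one halogen at a meta position relative to the carbon bonded to N2. The 4-fluorophenyl member, `C/[N:1]=[N+:6](\C)[N-:2]c1ccc(F)cc1`, and the 4-bromophenyl member, `C/[N:1]=[N+:6](\C)[N-:2]c1ccc(Br)cc1`, each bear one halogen at the para position, opposite that carbon. The pentafluorophenyl member, `C/[N:1]=[N+:6](\C)[N-:2]c1c(F)c(F)c(F)c(F)c1F`, has fluorine at all five free positions. Its two ortho fluorines stand on the ring atoms next to the carbon bonded to N2, and this member alone has a group at an ortho position.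

Several questions are open. How high is the barrier in each member? What is the reaction energy of each? Where on the path does the transition state stand, how far apart are the reacting atoms there, and how evenly do the two new bonds develop?

The barriers come in three pairs. Unless something else is named, an energy here is an electronic energy at ωB97M-V/def2-TZVP on geometries from B3LYP-D3(BJ)/def2-SVP in the gas phase, and a barrier is counted from the separated molecules. The opening pair sets the bare ring beside a para fluorine: the barrier in electronic energy above the separated molecules at ωB97M-V/def2-TZVP//B3LYP-D3(BJ)/def2-SVP in the gas phase for the phenyl member, 10.4 kcal/mol, and that for the 4-fluorophenyl member, 10.9 kcal/mol, are about the same. The two meta members make up the next pair: the barrier in electronic energy above the separated molecules at ωB97M-V/def2-TZVP//B3LYP-D3(BJ)/def2-SVP in the gas phase for the 3-fluorophenyl member, 10.4 kcal/mol, and that for the 3-chlorophenyl member, 10.6 kcal/mol, are about the same. In the remaining pair, a para bromine stands beside five fluorines: the barrier in electronic energy above the separated molecules at ωB97M-V/def2-TZVP//B3LYP-D3(BJ)/def2-SVP in the gas phase for the 4-bromophenyl member, 10.9 kcal/mol, and that for the pentafluorophenyl member, 11.8 kcal/mol, are about the same. Over all six members the calculation has a range of 1.4 kcal/mol between the lowest and the highest value of the barrier in electronic energy above the separated molecules at ωB97M-V/def2-TZVP//B3LYP-D3(BJ)/def2-SVP in the gas phase in the series.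

A second set of barriers comes from the method behind the geometries. For the bare ring this set holds a barrier for the phenyl member of 6.7 kcal/mol in electronic energy above the separated molecules at B3LYP-D3(BJ)/def2-SVP in the gas phase. With five fluorines it holds a barrier for the pentafluorophenyl member of 5.1 kcal/mol in electronic energy above the separated molecules at B3LYP-D3(BJ)/def2-SVP in the gas phase. Over the whole series that set spans a range of 2.1 kcal/mol between the lowest and the highest value of the barrier in electronic energy above the separated molecules at B3LYP-D3(BJ)/def2-SVP in the gas phase in the series.

Now the reaction energy. All six products share the same ring and the same groups on N1, N6 and C8, and they differ only in the group on N2. The bare ring comes with a reaction energy of -64.0 kcal/mol in electronic energy between the separate, relaxed molecules of the two sides at ωB97M-V/def2-TZVP//B3LYP-D3(BJ)/def2-SVP in the gas phase for the phenyl member. A meta fluorine brings a reaction energy of -64.0 kcal/mol in electronic energy between the separate, relaxed molecules of the two sides at ωB97M-V/def2-TZVP//B3LYP-D3(BJ)/def2-SVP in the gas phase for the 3-fluorophenyl member. For a meta chlorine the calculation has a reaction energy of -63.7 kcal/mol in electronic energy between the separate, relaxed molecules of the two sides at ωB97M-V/def2-TZVP//B3LYP-D3(BJ)/def2-SVP in the gas phase for the 3-chlorophenyl member. On the para site, fluorine comes with a reaction energy of -62.7 kcal/mol in electronic energy between the separate, relaxed molecules of the two sides at ωB97M-V/def2-TZVP//B3LYP-D3(BJ)/def2-SVP in the gas phase for the 4-fluorophenyl member. Bromine at that site has a reaction energy of -63.1 kcal/mol in electronic energy between the separate, relaxed molecules of the two sides at ωB97M-V/def2-TZVP//B3LYP-D3(BJ)/def2-SVP in the gas phase for the 4-bromophenyl member. The five fluorines arrive at a reaction energy of -57.3 kcal/mol in electronic energy between the separate, relaxed molecules of the two sides at ωB97M-V/def2-TZVP//B3LYP-D3(BJ)/def2-SVP in the gas phase for the pentafluorophenyl member.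

The transition state remains, with its ring of five reacting atoms. The bond orders are of Wiberg's kind, in the IAO basis, at B3LYP-D3(BJ)/def2-SVP. Where on the path does it stand? The transition state is early in all six members. How far have the new bonds come? On average the two forming bonds stand at 32% of their change in bond order at the transition state of the phenyl member. For the meta fluorine the picture reads in the same terms: on average the two forming bonds stand at 31% of their change in bond order at the transition state of the 3-fluorophenyl member. With five fluorines on the ring, on average the two forming bonds stand at 32% of their change in bond order at the transition state of the pentafluorophenyl member.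

The distances are next, beginning with the new bond at the nitrogen that bears the variable group. In rising order of the length of N2-C9 at the transition state: the 4-fluorophenyl member, 2.14 Å, and the 3-chlorophenyl member, 2.15 Å, and the 3-fluorophenyl member, 2.15 Å, and the 4-bromophenyl member, 2.15 Å, and the phenyl member, 2.15 Å, about the same; the pentafluorophenyl member, 2.19 Å. Each member also has N1-C8 at the other end of the chain, and the two distances can be read as a pair. In the bare ring, N2-C9 at the transition state of the phenyl member, 2.15 Å, is longer than N1-C8, 2.10 Å. With five fluorines, N2-C9 at the transition state of the pentafluorophenyl member, 2.19 Å, is longer than N1-C8, 2.08 Å. For a para bromine, N1-C8 at the transition state of the 4-bromophenyl member, 2.10 Å, is shorter than N2-C9, 2.15 Å.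

Bond orders give a second view of the same two bonds. By that measure, at the transition state of the phenyl member, N1-C8 and N2-C9 are about equally far along. For the para bromine, N1-C8 and N2-C9 are about equally far along at the transition state of the 4-bromophenyl member. How evenly do the two new bonds develop across all six members? The synchronicity answers that, and in rising order of the synchronicity at the transition state: the pentafluorophenyl member, 0.91; the 3-chlorophenyl member, 0.98, and the 3-fluorophenyl member, 0.99, and the 4-bromophenyl member, 0.99, and the 4-fluorophenyl member, 0.99, and the phenyl member, 0.99, about the same.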